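What the forecaster could see were the structures and the bonds that change; no computed number was in view. The reaction as drawn is `C/[N+:6]([CH2-:5])=[CH:4]/C.CCC[C:1]#[C:2]C>>CCC[C:1]1=[C:2](C)[C@H:4](C)[N:6](C)[CH2:5]1`. As drawn, from left to right, this step is a 1,3-dipolar cycloaddition of an azomethine ylide to an alkyne. Partner A is `[CH2-:5]/[N+:6](C)=[CH:4]\C`, which bears C4, C5 and N6, and partner B is `C[C:2]#[C:1]CCC`, which bears C1 and C2.

In partner A, N6 carries the positive formal charge and a methyl group. It is double-bonded to C4, which bears a methyl group and one hydrogen, and single-bonded to C5, a methylene end with the negative formal charge. In partner B, C1 and C2 are joined by a triple bond; C1 bears a propyl group and C2 a methyl group, and neither alkyne carbon carries a hydrogen. Two new bonds form, C4-C2 and C5-C1, and a five-membered ring of C1, C2, C4, N6 and C5 closes. C4-N6 drops to a single bond, and the triple bond C2-C1 becomes a double bond.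

The forecaster reasoned that an azomethine ylide would be a very reactive dipole toward a simple unsaturated partner. It reasoned that the frontier orbitals of the two partners should lie close to each other. The propyl and methyl groups on the alkyne would raise the barrier somewhat, and the methyl groups on C4 and N6 would add a little more. The forecaster reasoned that the step would be strongly exothermic because two sigma bonds would replace one pi bond of the alkyne. It also thought that the ylide would shed its zwitterionic character. An early transition state should then result, with both forming bonds still long. The forecaster expected the two new bonds to differ according to the substitution of the dipole. The unsubstituted end C5 should be the more nucleophilic and the more open terminus, and its bond to C1 should be the shorter one. The bond between the methyl-bearing atoms C4 and C2 should trail it and stay the longer one.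

The energies come first in the calculation. Energies are given in electronic energy at ωB97M-V/def2-TZVP//B3LYP-D3(BJ)/def2-SVP in the gas phase and a barrier is counted from the separated molecules, unless something else is named. The overall change across the step is a reaction energy of -83.5 kcal/mol at ωB97M-V/def2-TZVP//B3LYP-D3(BJ)/def2-SVP in the gas phase, in electronic energy, between the separate, relaxed molecules of the two sides. For the climb to the saddle point, level after level on the same structures (the saddle point and the minima on both sides, from B3LYP-D3(BJ)/def2-SVP), the barrier in electronic energy above the separated molecules in the gas phase reads 2.0 kcal/mol at B3LYP-D3(BJ)/def2-SVP, 5.5 kcal/mol at M06-2X/def2-TZVP, 5.3 kcal/mol at ωB97X-D/6-311+G(d,p) and 4.8 kcal/mol at ωB97M-V/def2-TZVP. The blind forecast of 13.0 kcal/mol for the barrier in electronic energy above the separated molecules at ωB97M-V/def2-TZVP//B3LYP-D3(BJ)/def2-SVP in the gas phase proved 8.2 kcal/mol too high.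

Next comes the geometry of the saddle point, which is where the ring of five reacting atoms takes shape. The new bond at the C4 end shows C4-C2 measuring 2.47 Å at the transition state. The forecast of 2.35 Å for C4-C2 proved 0.12 Å too short, which counts as a hit. The new bond at the C5 end shows C5-C1 measuring 2.46 Å. The forecast of 2.20 Å for C5-C1 proved 0.26 Å too short. In the finished ring the optimised structure has C4-C2 measuring 1.52 Å at the product end of the path and C5-C1 measuring 1.51 Å.

How far have the bonds come at the saddle point? The charges are IAO charges and the bond orders are of Wiberg's kind, in the IAO basis, at B3LYP-D3(BJ)/def2-SVP. The bond order of C4-C2 at the transition state, 0.21, and that of C5-C1, 0.23, are about the same. Among the bonds present from the start, the saddle point shows a C4-N6 bond order of 1.32 at the transition state, a C5-N6 bond order of 1.32 and a C2-C1 bond order of 2.54. Charge passes between the partners as well: partner A has given up 0.14 e of charge at the transition state, and partner B has taken up 0.14 e of charge at the transition state. At the methylene end the path starts from C5 with a charge of -0.42 e at the reactant end of the path and arrives at C5 with a charge of -0.31 e at the transition state. At the other end of partner A it starts from C4 with a charge of -0.19 e at the reactant end of the path and arrives at C4 with a charge of -0.13 e at the transition state.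

The course of the path comes last. Along the path the bonds change in one stage, and along the path C5-C1 and C4-C2 change together. At the transition state, C5-C1 and C4-C2 are about equally far along. In numbers, C4-C2 has made 21% of its change in bond order at the transition state, and C5-C1 has made 22% of its change in bond order. On average the two forming bonds stand at 22% of their change in bond order. The blind forecast that the transition state would be early holds: the transition state is early.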